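Start with what sits at the two ends of the chain in `C[Si](C)(C)[C:1](/[CH:2]=[CH:7]\[CH:6]=[CH:3]\C)=[C:4]=O>>C[Si](C)(C)[C:1]1=[CH:2][CH:7]=[CH:6][C@H:3](C)[C:4]1=O`: the ketene carbon C4 stands next to C1, which carries a trimethylsilyl group, and the other end, C3, carries a methyl group and one hydrogen. The step drawn here, read from left to right, is a six-electron ring closure of a dienylketene to a cyclohexa-2,4-dienone. On the left is one open-chain molecule: a ketene whose silyl-bearing carbon C1 continues into a diene, with C2-C7 and C6-C3 as its two double bonds. The C2-C7 double bond is drawn cis, with C1 and C6 on one side of it; the C6-C3 double bond is drawn trans, with C7 and the methyl group on opposite sides. On the right is one cyclic molecule, a six-membered ring ketone. The new bond is C4-C3, which closes the ring by joining the ketene's central carbon to the methyl-bearing end of the diene. C4-C1 drops to a single bond. C2-C7 drops to a single bond, and so does C6-C3. C1-C2 rises to a double bond, and C7-C6 rises to a double bond. C4, the ketene centre on the left, is the ring's ketone carbon on the right. C3, doubly bonded in the chain, is a saturated stereocentre in the ring, drawn with one configuration. In this class one molecule becomes another; the geometries, the harmonic frequencies and the energies all come from one level, B3LYP-D3(BJ)/def2-SVP in the gas phase; for both reaction energies the reactant side's energy is taken off the product side's: a difference between the reactant and the product, each at its lowest located minimum. This step has an electronic reaction energy of -19.5 kcal/mol; with zero-point energy it stands at -17.7 kcal/mol: a correction of +1.8 kcal/mol. Zero-point energy is what vibrations hold even at absolute zero; no molecule is gained or lost here, so the correction reflects stiffer or softer vibrations, not more or fewer of them. For the 14,077 computed steps of whatever class in which one molecule becomes another, the largest with 26 non-hydrogen atoms, the median of the corrections is 0.0 kcal/mol and four in five fall between -0.9 kcal/mol and +1.8 kcal/mol; where no class is known, nothing is added to the electronic reaction energy; keep a margin of 1.8 kcal/mol. Counting this class alone, 127 steps give a median correction of +1.8 kcal/mol, four in five between +1.6 kcal/mol and +2.3 kcal/mol; the step told here stands inside that range. For a further step of the class: add 1.8 kcal/mol to its electronic reaction energy to obtain the one with zero-point energy; margin 0.5 kcal/mol, that range's farthest reach from its median; both margins are on the correction between the two kinds of energy, neither on the level's own error. Here the rule by the count of molecules leaves -19.5 kcal/mol as it stands, and the calculation gives -17.7 kcal/mol: a gap of 1.8 kcal/mol, inside that rule's margin of 1.8 kcal/mol. With the class's median, -19.5 kcal/mol plus 1.8 kcal/mol, the estimate for this step, -17.7 kcal/mol, meets the computed value to the tenth; of the two the class's rule lands nearer.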